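`COc1ccc([Se@:5](=[O:2])[CH:8](C)[CH3:4])cc1`

The bonds to be made and broken are H4-O2, H4-C4 and C8-Se5, in the reaction as drawn: `COc1ccc([Se@:5](=[O:2])[CH:8](C)[CH3:4])cc1>>COc1ccc([Se:5][OH:2])cc1.C[CH:8]=[CH2:4]`. The step drawn here, read from left to right, is a selenoxide syn elimination. The reactant is a selenoxide whose selenium, Se5, is drawn as a stereocentre. Se5 carries the doubly bonded oxygen O2, a para-methoxyphenyl ring and an isopropyl group. The isopropyl group is attached through its central carbon, C8, which bears one hydrogen and two methyl groups. One of these methyl carbons is C4, and H4 is one of its three hydrogens. Counted along the drawn bonds, H4 stands four bonds from O2, by way of C4, C8 and Se5. In the step, H4 passes from C4 to O2: the H4-C4 bond breaks and the new H4-O2 bond forms. The C8-Se5 bond breaks as well, which detaches the three-carbon fragment from selenium. Two products result: a selenenic acid, in which Se5 bears a single bond to the hydroxyl oxygen O2, and propene, in which C4-C8 rises to a double bond. Counted from the reactant at its lowest located minimum: electronic energies, gas phase, geometries from B3LYP-D3(BJ)/def2-SVP throughout. 17.3 kcal/mol at B3LYP/def2-SVP, 18.1 kcal/mol at B3LYP-D3(BJ)/def2-SVP: this step's barrier moves by +0.8 kcal/mol between the two. Over 151 steps of the class, computed alike, that change has a median of +0.8 kcal/mol; its middle eight tenths run from +0.1 kcal/mol to +1.9 kcal/mol: this step lies inside that span. The allowance is larger than the size of the class's median move, +0.8 kcal/mol, and carries more weight; the class's median added to the barrier at B3LYP/def2-SVP estimates the barrier at B3LYP-D3(BJ)/def2-SVP for a next step computed alike, 1.1 kcal/mol being the allowance: for eight of ten or more of the counted steps the allowance was enough. Left as it stands, this step's 17.3 kcal/mol at B3LYP/def2-SVP lies 0.8 kcal/mol from its barrier at B3LYP-D3(BJ)/def2-SVP; once the median is added the distance is 0.0 kcal/mol (the sum: 18.1 kcal/mol): within the allowance. The 151 steps counted include this step. With the geometries unchanged, a better level, ωB97M-V/def2-TZVP, gives this step a barrier of 26.4 kcal/mol.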